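In `Cl[C:2]1=[CH:5][CH2:11][CH2:12][CH:9]=[CH:13]1.O=C1OC(=O)[CH:10]=[CH:8]1>>Cl[c:2]1[cH:5][cH:11][cH:12][cH:9][cH:13]1.O=C1OC(=O)[CH2:10][CH2:8]1`, H11-C8 and H12-C10 have to form, and H11-C11 and C12-H12 have to break. The step drawn here, read from left to right, is a transfer of two hydrogens from a dihydroarene to an alkene, drawn as one step.

The hydrogens come from `Cl[C:2]1=[CH:5][CH2:11][CH2:12][CH:9]=[CH:13]1`, a six-membered carbon ring with chlorine on C2. Going round the ring as drawn, C2 is double-bonded to C5, C5 is joined to C11, C11 to C12 and C12 to C9; C9 is double-bonded to C13, and C13 closes the ring to C2. The two drawn double bonds are therefore linked through the single bond C13-C2. C11 and C12 are neighbouring methylene carbons, each with two hydrogens: H11 is one of the pair on C11 and H12 one of the pair on C12. C5, C9 and C13 each carry one hydrogen.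

The alkene is `O=C1[CH:8]=[CH:10]C(=O)O1`, maleic anhydride, a five-membered ring of four carbons and one oxygen. Its double bond joins C8 and C10, each of which bears one hydrogen and one carbonyl carbon, and the two carbonyl carbons are linked through the ring oxygen.

H11 passes from C11 to C8, and H12 passes from C12 to C10. C8-C10 drops to a single bond. In the six-membered ring, C11-C12, C11-C5, C12-C9 and C13-C2 each gain double-bond character, while C2-C5 and C9-C13 cease to be localised double bonds. What is new on the right is a benzene ring, in `Clc1ccccc1`, chlorobenzene, and a saturated two-carbon link between the carbonyl groups, in `O=C1[CH2:8][CH2:10]C(=O)O1`, succinic anhydride, where C8 and C10 each now bear two hydrogens.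

On geometries from B3LYP-D3(BJ)/def2-SVP throughout: electronic energies in the gas phase, with barriers from the separated molecules. From B3LYP-D3(BJ)/def2-SVP to B3LYP-D3(BJ)/def2-TZVP this step's barrier goes from 18.3 kcal/mol to 21.9 kcal/mol: by +3.6 kcal/mol. That move has a median of +4.1 kcal/mol in its class (32 steps computed alike) and runs from +3.4 kcal/mol to +4.9 kcal/mol in eight of ten: this step lies inside that span. In eight of ten or more of these steps the class's median, added to the barrier at B3LYP-D3(BJ)/def2-SVP, gave the barrier at B3LYP-D3(BJ)/def2-TZVP to within 0.8 kcal/mol: on a next step of the class computed alike allow for that much. For this step the sum is 22.4 kcal/mol and the barrier at B3LYP-D3(BJ)/def2-TZVP 21.9 kcal/mol: 0.5 kcal/mol apart, within the allowance; taken as it is, the barrier at B3LYP-D3(BJ)/def2-SVP misses that at B3LYP-D3(BJ)/def2-TZVP by 3.6 kcal/mol; this step is one of the 32 steps counted. On the same geometries the more reliable ωB97M-V/def2-TZVP gives this step a barrier of 29.9 kcal/mol.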